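Here is the problem for today. Take the reaction `C#[C:7][N:6](C)[C:5](=O)[O:4]C>>C#[C:7][O:4]C.C[N:6]=[C:5]=O`, in which one reactant gives two products. Unless something else is named, an energy here is an electronic energy at B3LYP-D3/TZVP in the gas phase, and a barrier is counted from the reactant as the data set optimised it on its own. The energies are the RGD1 data set's own, at B3LYP-D3/TZVP; the set assigned the saddle point to this reaction with a trained classifier and reports no path followed from it at a DFT level; bond orders and charges are ours, at B3LYP-D3(BJ)/def2-SVP on the data set's geometries. How high is the barrier, and what is the reaction energy?

Now the solution, and you begin with the structures. In the reactant, N6 carries three groups: a methyl group, the alkyne carbon C7, and the carbonyl carbon C5. C5 in turn holds the methoxy oxygen O4. Look at the products. One of them is a methoxy alkyne, with O4 on C7. The other has N6 and C5 drawn with a double bond, and C5 keeps its carbonyl oxygen.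

Which bonds change, then? O4-C7 forms. N6-C7 breaks, and C5-O4 breaks. N6-C5 rises to a double bond. Count the reacting atoms: O4, C5, N6 and C7. They close a ring of four atoms at the saddle point, so the methoxy group and the alkyne carbon trade partners across that ring.

What does that ring look like? The calculation gives O4-C7 at 1.48 Å and N6-C7 at 1.49 Å and C5-O4 at 1.96 Å at the transition state.

You now want to know what is left of each bond, and for that you need a convention: bond orders are Wiberg bond orders in the IAO basis and charges are IAO charges, at B3LYP-D3(BJ)/def2-SVP on the data set's geometries. For the two breaking bonds, the calculation finds that the bond order of N6-C7 at the transition state, 0.83, is larger than that of C5-O4, 0.30. The new bond appears as O4-C7 with a bond order of 0.78 at the transition state, and the bond that stays in the ring as N6-C5 with a bond order of 1.47.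

How far has each bond come in its own change? For the breaking pair: C5-O4 has made 71% of its change in bond order, and N6-C7 has made 27% of its change in bond order. For the new bond: O4-C7 has made 68% of its change in bond order. Which stands where against N6-C7? C5-O4 is further along than N6-C7 at the transition state, and O4-C7 is further along than N6-C7 at the transition state. As one figure for the evenness of the three changes, the calculation gives a synchronicity of 0.74 at the transition state.

Where does the saddle point stand between the two sides? On average, the three forming and breaking bonds have made 55% of their change in bond order on average at the transition state, and the transition state is central.

Does charge build up in the ring? The calculation puts 0.54 e on C5 at the transition state and -0.33 e on O4.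

Now the question you were asked. How high is the climb? The calculation gives a barrier of 70.3 kcal/mol in electronic energy at B3LYP-D3/TZVP in the gas phase (above the reactant as the data set optimised it on its own). And where do the two products lie? It gives a reaction energy of 26.9 kcal/mol in electronic energy at B3LYP-D3/TZVP in the gas phase (between the molecules of the two sides, each as the data set optimised it on its own). What about the way back, with the two products joining again? For that direction the calculation gives a reverse barrier of 43.4 kcal/mol in electronic energy at B3LYP-D3/TZVP in the gas phase (above the separate products, each as the data set optimised it on its own).

In short: a barrier of 70.3 kcal/mol in electronic energy at B3LYP-D3/TZVP in the gas phase (above the reactant as the data set optimised it on its own); a reaction energy of 26.9 kcal/mol in electronic energy at B3LYP-D3/TZVP in the gas phase (between the molecules of the two sides, each as the data set optimised it on its own).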